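I look at the drawing before anything else. The propyl member runs as `CCC[C:2]([C-:9](C#N)[N+:1](c1ccccc1)=[CH2:6])=[O:3]>>CCC[C:2]1=[C:9](C#N)[N:1](c2ccccc2)[CH2:6][O:3]1`. The 1,3-dioxolan-2-yl member runs as `N#C[C-:9]([N+:1](c1ccccc1)=[CH2:6])[C:2](C1OCCO1)=[O:3]>>N#C[C:9]1=[C:2](C2OCCO2)[O:3][CH2:6][N:1]1c1ccccc1`. C9 carries the cyano group and the formal minus. N1 carries the phenyl ring and the formal plus, and it is bonded to C6, a methylene end. C2 carries O3 as a carbonyl oxygen. C2 also carries the one group that differs: propyl in one member, 1,3-dioxolan-2-yl in the other. The rest of the two molecules is identical.

Now the bonds. C6-O3 forms, so a ring closes through C6, O3, C2, C9 and N1. As drawn, N1-C6 drops to a single bond, C2-O3 drops to a single bond, and C9-C2 rises to a double bond. The varied group stands on C2, directly bonded to O3. O3 is the atom that gains the new bond.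

That gives me my questions. What does the swap on C2 do to the barrier? How far has the new bond come at each transition state? Where does each step end?

I start with the energies. The level is ωB97M-V/def2-TZVP//B3LYP-D3(BJ)/def2-SVP in the gas phase, the energies are given in electronic energy and a barrier is counted from the reactant at its lowest located minimum, unless something else is named. The propyl member has a 4.2 kcal/mol barrier in electronic energy above the reactant at its lowest located minimum at ωB97M-V/def2-TZVP//B3LYP-D3(BJ)/def2-SVP in the gas phase for the propyl member. The 1,3-dioxolan-2-yl member has a 5.2 kcal/mol barrier in electronic energy above the reactant at its lowest located minimum at ωB97M-V/def2-TZVP//B3LYP-D3(BJ)/def2-SVP in the gas phase for the 1,3-dioxolan-2-yl member. Set side by side, the barrier in electronic energy above the reactant at its lowest located minimum at ωB97M-V/def2-TZVP//B3LYP-D3(BJ)/def2-SVP in the gas phase of the propyl member lies 1.1 kcal/mol below that of the 1,3-dioxolan-2-yl member.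

Next I open up the two transition states. The bond orders are of Wiberg's kind, in the IAO basis, at B3LYP-D3(BJ)/def2-SVP. Where on the path do they stand? In the calculation, the transition state is early in both members. I stay with C6-O3, the bond that forms at O3, beside the varied group. How far has it come? The share of its change in bond order that C6-O3 has made at the transition state of the 1,3-dioxolan-2-yl member, 35%, and that at the transition state of the propyl member, 32%, are about the same. How long is it at that point? C6-O3 at the transition state of the 1,3-dioxolan-2-yl member, 2.01 Å, is shorter than that bond at the transition state of the propyl member, 2.06 Å.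

I move on to the far end of the path, the closed ring. The reaction energy in electronic energy between the reactant and the product, each at its lowest located minimum at ωB97M-V/def2-TZVP//B3LYP-D3(BJ)/def2-SVP in the gas phase for the 1,3-dioxolan-2-yl member, -11.7 kcal/mol, is higher than that for the propyl member, -13.7 kcal/mol.

One check on the barriers remains, with the energies taken on the geometry's own footing. The barrier in electronic energy above the reactant at its lowest located minimum at B3LYP-D3(BJ)/def2-SVP in the gas phase for the propyl member, 5.3 kcal/mol, is lower than that for the 1,3-dioxolan-2-yl member, 6.6 kcal/mol.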